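What happens to the atoms in `C[C:8](=O)[O:3]/[C:9](C)=[CH:4]\[C:5](C)=[N:2]\C1CC1>>C[C:8](=O)[N:2](C1CC1)/[C:5](C)=[CH:4]\[C:9](C)=[O:3]`, and what can I carry from its barrier to a further step of this kind?

The bond to make is N2-C8 and the bond to break is O3-C8. The step drawn here, read from left to right, is a 1,5-shift of an acyl group from oxygen to nitrogen. Let us read the two molecules atom by atom. C8 is the carbonyl carbon of an acetyl group, and in the reactant it is held by O3, the single-bonded oxygen of an ester. O3 stands on C9, which bears a methyl group and is double-bonded to C4. C4 carries one hydrogen and is joined to C5. C5 bears a second methyl group and is double-bonded to N2, an imine nitrogen with a cyclopropyl group as its other substituent. In the product, N2 is the nitrogen of an amide, bonded to C8, to C5 and to the cyclopropyl carbon, and O3 is a ketone oxygen on C9. Along the chain, N2-C5 drops to a single bond, C5-C4 rises to a double bond, C4-C9 drops to a single bond and C9-O3 rises to a double bond.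

All barriers rest on electronic energies from B3LYP-D3(BJ)/def2-SVP; a barrier is counted from the reactant at its lowest located minimum; nothing was optimised in a solvent model: the gas-phase geometries are kept, and the energy in such a model is computed on them as they are. For this step the calculation gives a barrier of 8.2 kcal/mol in the gas phase and of 7.1 kcal/mol in a conductor-like polarizable continuum model of acetonitrile, and the shift is -1.1 kcal/mol. Among the steps counted for the class, 155 in all, this change of medium moves the barrier by -1.8 kcal/mol in the median; -2.9 kcal/mol to -0.5 kcal/mol covers eight of ten steps; this step, itself counted, lies within that span. As for a further step of this class, take 1.8 kcal/mol off the value in the gas phase, and the result estimates that step's barrier in the conductor-like model of acetonitrile; the margin on that is 1.3 kcal/mol, the span's greatest distance from the median; that margin is on the change of medium alone; the margin of this class is larger than half of its median shift (1.3 kcal/mol against 1.8 kcal/mol): in eight of ten counted steps the barrier shifts the same way, by -2.9 kcal/mol at one end and -0.5 kcal/mol at the other. On the present step 8.2 kcal/mol less 1.8 kcal/mol comes out at 6.4 kcal/mol, while the conductor-like model of acetonitrile gives 7.1 kcal/mol, and that leaves 0.7 kcal/mol, inside the margin; with nothing taken off the gap would be 1.1 kcal/mol.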